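`CO[C:2]1=[C:4](Cl)[CH2:8][O:9][C:6](=O)[CH2:7]1`

Let us begin with what stays the same. Both reactions start from a six-membered ring with a chlorine on it, and both end in a chlorinated diene and carbon dioxide. We walk round the ring on the board: C2 is doubly bonded to C4, and C4 carries the chlorine; then come the methylene carbon C8, the ring oxygen O9, the carbonyl carbon C6, the methylene carbon C7, and we are back at C2. The step for the methoxy case reads `CO[C:2]1=[C:4](Cl)[CH2:8][O:9][C:6](=O)[CH2:7]1>>CO[C:2]([C:4](Cl)=[CH2:8])=[CH2:7].O=[C:6]=[O:9]`. Two bonds break in it, C7-C6 and C8-O9. C7-C2 and C4-C8 rise to double bonds, O9-C6 rises to a double bond, and C2-C4 drops to a single bond.

What we change is one group on C2: methoxy in `CO[C:2]1=[C:4](Cl)[CH2:8][O:9][C:6](=O)[CH2:7]1`, trimethylsilyl in `C[Si](C)(C)[C:2]1=[C:4](Cl)[CH2:8][O:9][C:6](=O)[CH2:7]1`. That places the change directly on a reacting atom. C2 loses no bond and gains no partner, yet both of its ring bonds change order. C7 is bonded to C2, and C8 is bonded to C4.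

So we have some open questions. What does swapping this group do to the barrier? Does it touch both breaking bonds, or one of them? Where does the step end in each case?

We need a convention for energies: energies are given in electronic energy at ωB97M-V/def2-TZVP//B3LYP-D3(BJ)/def2-SVP in the gas phase, unless something else is named, and a barrier is counted from the reactant at its lowest located minimum. On the barrier itself, from the methoxy member to the trimethylsilyl member the barrier in electronic energy above the reactant at its lowest located minimum at ωB97M-V/def2-TZVP//B3LYP-D3(BJ)/def2-SVP in the gas phase goes up by 11.3 kcal/mol, from 35.8 kcal/mol to 47.1 kcal/mol.

Now we go to the two transition states and take the bonds one at a time, and for that the bond orders are of Wiberg's kind, in the IAO basis, at B3LYP-D3(BJ)/def2-SVP. We look at C7-C6 to begin with, the breaking bond on the atom bonded to C2. Here the share of its change in bond order that C7-C6 has made at the transition state of the methoxy member, 25%, is smaller than that at the transition state of the trimethylsilyl member, 35%. How does that bond stand against its partner within each member? At the transition state of the methoxy member, C7-C6 is less advanced than C8-O9, and at the transition state of the trimethylsilyl member, C7-C6 is less advanced than C8-O9. And what of C8-O9 on its own, and the two breaking bonds as a pair? The two members are about the same in the mean share of their change in bond order that the two breaking bonds have made and the share of its change in bond order that C8-O9 has made, all at the transition state.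

How evenly do the bonds change in each member? The synchronicity at the transition state of the methoxy member, 0.53, is smaller than that at the transition state of the trimethylsilyl member, 0.67. Where on the path do the two saddle points lie? The transition state is central in both members.

Then we follow each step to its end, at the diene and carbon dioxide. The reaction energy in electronic energy between the separate, relaxed molecules of the two sides at ωB97M-V/def2-TZVP//B3LYP-D3(BJ)/def2-SVP in the gas phase for the trimethylsilyl member, 3.2 kcal/mol, is higher than that for the methoxy member, -3.0 kcal/mol.

And what do the barriers look like at the level of the geometries? The barrier in electronic energy above the reactant at its lowest located minimum at B3LYP-D3(BJ)/def2-SVP in the gas phase for the methoxy member, 32.5 kcal/mol, is lower than that for the trimethylsilyl member, 41.3 kcal/mol.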